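What could the forecaster see? Only the drawn structures, the bonds that change, and the level and medium of the calculation. It saw no number. The reactant is `N#CN(N)NC=O`, and the labelled step is `N#[C:4][N:9](N)[NH:8][CH:1]=O>>N#[C:4][CH:1]=O.[H]/[N:8]=[N:9]\N`. In the reactant the cyano carbon C4 is bonded to N9, which also bears an amino group, and the formyl carbon C1 is bonded to N8. The products are `N#CC=O` and `[H]/N=N\N`.

Which bonds must change? C1-C4 forms. N9-C4 breaks, and N8-C1 breaks. The four labelled atoms make up a ring of four at the saddle point.

How did the forecaster reason toward a barrier? It reasoned that a four-centre extrusion of this kind is disfavoured by orbital symmetry. The forecaster thought that the lone pair on N8 is shared with the carbonyl group and that N8-C1 should therefore cost extra to break. It reasoned likewise that the lone pair on N9 is shared with the cyano group and that N9-C4 should be strengthened too. The forecaster judged that the two carbons joining up are a poor match and that the new bond would give the saddle point scant support. It thought that the emerging nitrogen-nitrogen double bond would not make up for what is given up.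

What did it expect of the geometry? The forecaster expected both breaking bonds to be stretched about equally. It pictured a transition state that would be central.

What does the saddle point look like in the calculation? The geometry has C1-C4 at 2.03 Å and N9-C4 at 2.13 Å and N8-C1 at 1.53 Å at the transition state. The two breaking bonds can be set side by side: N8-C1 at the transition state, 1.53 Å, is shorter than N9-C4, 2.13 Å.

How far has each bond changed there? A word on terms: by bond order is meant the Wiberg bond order in the IAO basis, by charge the IAO charge, at B3LYP-D3(BJ)/def2-SVP on the data set's geometries. For the two breaking bonds, the bond order of N9-C4 at the transition state, 0.30, is smaller than that of N8-C1, 0.83. In shares of the change, N9-C4 stands at 75% of its change in bond order at the transition state, and N8-C1 stands at 31% of its change in bond order. For the forming bond, C1-C4 stands at 38% of its change in bond order. Over all three, on average the three forming and breaking bonds stand at 48% of their change in bond order. The bond between the two nitrogens shows a bond order of 1.11 for N9-N8.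

How high is the barrier? A note on conventions: energies are given in electronic energy at B3LYP-D3/TZVP in the gas phase, unless something else is named, and a barrier is counted from the reactant as the data set optimised it on its own. The RGD1 data set reports no path followed from this saddle point at a DFT level; it assigned the saddle point to this reaction with a trained classifier; the energies, at B3LYP-D3/TZVP, are the set's own, and the bond orders and charges are ours, at B3LYP-D3(BJ)/def2-SVP on the set's geometries. The calculation gives a barrier in electronic energy at B3LYP-D3/TZVP in the gas phase (above the reactant as the data set optimised it on its own) that comes to 69.3 kcal/mol. For the two sides it gives a 21.0 kcal/mol reaction energy in electronic energy at B3LYP-D3/TZVP in the gas phase (between the molecules of the two sides, each as the data set optimised it on its own). The back reaction has a reverse barrier of 48.3 kcal/mol in electronic energy at B3LYP-D3/TZVP in the gas phase (above the separate products, each as the data set optimised it on its own).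

What became of the forecast, item by item? On the barrier: the blind forecast of 52.0 kcal/mol for the barrier in electronic energy at B3LYP-D3/TZVP in the gas phase (above the reactant as the data set optimised it on its own) was 17.3 kcal/mol too low. On the bond from N9 to the cyano carbon: the blind forecast of 1.90 Å for N9-C4 at the transition state was 0.23 Å too short. On the bond from N8 to the formyl carbon: the forecast of 1.95 Å for N8-C1 was 0.42 Å too long. On the position of the saddle point: the blind forecast that the transition state would be central holds: the transition state is central.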